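Let us start with what stands on the board. The reactant `N#[C:2][C@@H:1]1C[C@@H:5]1[CH:3]=O` is a three-membered carbon ring. C1 carries the cyano group, whose carbon is C2. The neighbouring ring carbon C5 carries the formyl group, whose carbon is C3. The third ring member is an unsubstituted methylene. On the product side we have `C1[CH:5]=[CH:1]1` and `N#[C:2][CH:3]=O`.

So the bookkeeping is short. C1-C2 breaks and C3-C5 breaks, which frees both substituents from the ring. C3-C2 forms, which joins the two substituents into one small molecule. C5-C1 rises to a double bond inside the ring that stays. The four reacting carbons, C1, C2, C3 and C5, make up a ring of four atoms at the transition state.

What would one guess from the drawing alone? The forecaster reasoned that a four-centre elimination of this type would be electronically unfavourable and that the climb would therefore be very high. It reasoned that the products should lie well above the reactant, so the transition state was expected to be late. On the sequence, the forecaster thought that the cyano group would be the more mobile partner, since its carbon could reach across to C3 while the formyl group stayed anchored. It therefore expected C1-C2 to loosen before C3-C2 forms. The forecaster pictured C3-C5 snapping only afterwards, so that the path would run in two stages.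

Now we walk the path, and we need our conventions on the board: what follows is electronic energy at B3LYP-D3(BJ)/def2-SVP in the gas phase wherever nothing else is named, with each barrier counted from the minimum at the reactant end of the path. One word on the bonding measures as well: by bond order is meant the Wiberg bond order in the IAO basis, by charge the IAO charge.

We begin near the reactant end and look at where C2 and C3 stand relative to each other and at the two bonds that hold the substituents on the ring. The calculation gives that at 4% of the stretch of the path in which the bonds change the electronic energy at B3LYP-D3(BJ)/def2-SVP in the gas phase is 27.0 kcal/mol above the minimum at the reactant end of the path, with C3-C2 at 2.20 Å (bond order 0.07), C3-C5 at 1.52 Å (0.96), C1-C2 at 1.54 Å (1.00).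

Next we ask how the three bonds are ordered along the way. For the ring bond of the formyl group the calculation finds that along the path C3-C5 lags behind C3-C2. From the cyano side it finds that along the path C1-C2 changes before C3-C5. On the pair that involves C2: the blind forecast that C1-C2 would change before C3-C2 along the path stays open: the calculation does not settle it.

Where is the top? The calculation finds that the transition state lies at 56% of the stretch of the path in which the bonds change. On its position: the blind forecast that the transition state would be late holds: judged by how far the bond changes have come, the transition state is late.

How high is it? The calculation gives a barrier of 100.4 kcal/mol in electronic energy above the minimum at the reactant end of the path at B3LYP-D3(BJ)/def2-SVP in the gas phase. For the same top the calculation also gives a barrier of 104.1 kcal/mol in electronic energy above the minimum at the reactant end of the path at ωB97M-V/def2-TZVP//B3LYP-D3(BJ)/def2-SVP in the gas phase. On the height: the blind forecast of 72.0 kcal/mol for the barrier in electronic energy above the minimum at the reactant end of the path at B3LYP-D3(BJ)/def2-SVP in the gas phase came out 28.4 kcal/mol too low.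

Beyond the top we look at what still ties the formyl carbon to the ring and at the link between the two substituents. The calculation shows that at 75% of the stretch of the path in which the bonds change the electronic energy at B3LYP-D3(BJ)/def2-SVP in the gas phase is 89.7 kcal/mol above the minimum at the reactant end of the path, with C3-C2 at 1.54 Å (bond order 0.91), C3-C5 at 1.95 Å (0.32), C1-C2 at 2.28 Å (0.08).

That leaves the question of how the path is shaped as a whole: the blind forecast that the path would run in two stages does not hold: the path has a single stage.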